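`N#C[C:8]1=[C:5](C#N)[C@@H:10]2[CH:1]=[CH:7][C@@:3]1(Cl)[CH2:2][CH2:6]2`

C3-C2 and C10-C6 are the two bonds that break in `N#C[C:8]1=[C:5](C#N)[C@@H:10]2[CH:1]=[CH:7][C@@:3]1(Cl)[CH2:2][CH2:6]2>>N#C[c:8]1[c:3](Cl)[cH:7][cH:1][cH:10][c:5]1C#N.[CH2:6]=[CH2:2]`. No atoms become newly linked on the product side.

The step drawn here, read from left to right, is a retro-Diels-Alder loss of an alkene from a bicyclooctadiene to an arene.

What is the molecule on the left? It is `N#C[C:5]1=[C:8](C#N)[C@@:3]2(Cl)[CH:7]=[CH:1][C@@H:10]1[CH2:6][CH2:2]2`, a bicyclic molecule with C3 and C10 as its bridgeheads. Three bridges join these two atoms: C8 and C5, double-bonded to each other; C7 and C1, double-bonded to each other; and the saturated pair C2 and C6.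

What sits on these atoms? C3 bears a chlorine atom and C10 a hydrogen. C8 and C5 each bear a cyano group. C7 and C1 each bear a hydrogen, and C2 and C6 are methylene carbons.

What becomes of the saturated bridge? C2 and C6 are the two carbons of the product `[CH2:6]=[CH2:2]`, ethene. C6-C2 rises to a double bond.

What becomes of the rest? The other product, `N#C[c:5]1[cH:10][cH:1][cH:7][c:3](Cl)[c:8]1C#N`, is the arene, with C3, C10 and the carbons of both unsaturated bridges in its ring. C3-C7, C3-C8, C1-C10 and C10-C5, single on the left, gain double-bond character. C7-C1 and C5-C8, double on the left, are ring bonds of the arene on the right.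

Each reaction energy is taken between the separate, relaxed molecules of the two sides; one set of geometries, optimised at B3LYP-D3(BJ)/def2-SVP, serves both levels; the energies are electronic, in the gas phase.

At B3LYP/def2-SVP this step's reaction energy is -5.2 kcal/mol; at B3LYP-D3(BJ)/def2-SVP it is 2.7 kcal/mol; the shift is +7.9 kcal/mol; the reaction energy's sign turns between the two levels.

Within the class, over 174 counted steps, the median shift is +8.0 kcal/mol and eight of ten fall between +7.2 kcal/mol and +9.3 kcal/mol; among those counted, this step lies inside that span.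

For a further step in this class, add 8.0 kcal/mol to the value at B3LYP/def2-SVP, and the result estimates that step's reaction energy at B3LYP-D3(BJ)/def2-SVP, allowing 1.3 kcal/mol, as far as that span reaches from the median; such a margin covers the move from one level to the other and says nothing of the error left at the second.

Worked on this step, -5.2 kcal/mol plus 8.0 kcal/mol makes 2.8 kcal/mol; the value computed at B3LYP-D3(BJ)/def2-SVP is 2.7 kcal/mol, a gap of 0.1 kcal/mol, inside the margin; if the 8.0 kcal/mol is left out, the gap comes to 7.9 kcal/mol.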